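What sits on the reacting atoms can be read straight from the drawing: `C=C[C:9]#[N+:8][O-:4].CC(=O)[C:3]1=[CH:7]C(=O)C=CC1=O>>C=C[C:9]1=[N:8][O:4][C@H:7]2C(=O)C=CC(=O)[C@@:3]12C(C)=O`. On the left, C9 carries a vinyl group and is joined by a triple bond to N8, which bears a formal positive charge and is bonded to O4, which bears a formal negative charge. On the right stands a six-membered ring with two ring carbonyl groups. Its double bond C3-C7 is the one that reacts. C3 carries an acetyl group and sits next to one ring carbonyl carbon, and C7 carries a hydrogen and sits next to the other. The second carbon-carbon double bond of the ring lies apart from the reacting atoms and is drawn unchanged in the product.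

The step drawn here, read from left to right, is a 1,3-dipolar cycloaddition of a nitrile oxide to an alkene.

In the product, C9-C3 is a new bond and O4-C7 is a new bond, and these close a five-membered ring of C9, N8, O4, C7 and C3. C3-C7 drops to a single bond, and C9-N8, drawn triple on the left, is drawn double on the right. C3 then has four carbon neighbours.

The saddle point of this step and the minima on both sides were optimised at B3LYP-D3(BJ)/def2-SVP in the gas phase. At the saddle point the reacting atoms form a ring of five atoms, and the arrangement is s-cis: the non-reacting exocyclic carbonyl group on C3 has its oxygen on the same side of its bond to C3 as the double bond C3-C7. Every other level discussed here is a single point on those structures.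

How high does the saddle point lie above the separated molecules, and how far does that number differ from one level to another? Unless something else is named, an energy here is an electronic energy at B3LYP-D3(BJ)/def2-SVP in the gas phase, and a barrier is counted from the separated molecules.

Taking one functional after another, and one basis set after another, the first single point brings a new functional and a new basis set: in electronic energy in the gas phase, the change from B3LYP-D3(BJ)/def2-SVP to M06-2X/6-31G(d)//B3LYP-D3(BJ)/def2-SVP raises the barrier, counted from the separated molecules, by 3.4 kcal/mol. The second keeps that functional with another basis set: in electronic energy in the gas phase, the change from B3LYP-D3(BJ)/def2-SVP to M06-2X/def2-TZVP//B3LYP-D3(BJ)/def2-SVP raises the barrier, counted from the separated molecules, by 7.5 kcal/mol. The third has another functional, with the basis set of the geometry's own level: in electronic energy in the gas phase, the change from B3LYP-D3(BJ)/def2-SVP to ωB97X-D/def2-SVP//B3LYP-D3(BJ)/def2-SVP raises the barrier, counted from the separated molecules, by 3.5 kcal/mol.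

Now the barriers themselves, in that order of levels. Keeping the structures of the saddle point and of the minima on both sides as B3LYP-D3(BJ)/def2-SVP gave them, the barrier in electronic energy above the separated molecules in the gas phase is 3.3 kcal/mol at B3LYP-D3(BJ)/def2-SVP, 6.7 kcal/mol at M06-2X/6-31G(d), 10.8 kcal/mol at M06-2X/def2-TZVP and 6.8 kcal/mol at ωB97X-D/def2-SVP.

And what of the whole step, from the separated reactants to the separated product? For the geometry's own level the calculation gives a -32.1 kcal/mol reaction energy between the separate, relaxed molecules of the two sides, in electronic energy at B3LYP-D3(BJ)/def2-SVP in the gas phase. Next stands a -41.3 kcal/mol reaction energy between the separate, relaxed molecules of the two sides, in electronic energy at M06-2X/6-31G(d)//B3LYP-D3(BJ)/def2-SVP in the gas phase. Then comes a -35.5 kcal/mol reaction energy between the separate, relaxed molecules of the two sides, in electronic energy at M06-2X/def2-TZVP//B3LYP-D3(BJ)/def2-SVP in the gas phase. The remaining single point yields a -39.2 kcal/mol reaction energy between the separate, relaxed molecules of the two sides, in electronic energy at ωB97X-D/def2-SVP//B3LYP-D3(BJ)/def2-SVP in the gas phase.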